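One bond forms and one breaks in `CC(=O)C[S:6]C.C[S+:5](C)[CH3:7]>>CC(=O)C[S@@+:6](C)[CH3:7].C[S:5]C`: S6-C7 forms and C7-S5 breaks. As drawn, from left to right, this step is a bimolecular transfer of an alkyl group from an onium salt to a sulfide. The methyl carbon C7 starts on the positively charged S5 of `C[S+:5](C)[CH3:7]` and ends on S6, the sulfur of `C[S:6]CC(C)=O`, which carries no formal charge as drawn. In `CC(=O)C[S+:6](C)[CH3:7]` the formal positive charge stands on S6, and S5 leaves in the neutral `CSC`. One saddle point connects the two sides. How high is it? Which kind of energy does the number refer to, and from which starting point is it counted? What follows is electronic energy at ωB97M-V/def2-TZVP on geometries from B3LYP-D3(BJ)/ma-def2-SVP (with p functions on hydrogen) in a conductor-like polarizable continuum model of acetonitrile wherever nothing else is named, with each barrier counted from the separated molecules; the geometries were optimised in that medium too. The calculation gives a barrier of 27.3 kcal/mol in electronic energy above the separated molecules at ωB97M-V/def2-TZVP//B3LYP-D3(BJ)/ma-def2-SVP (with p functions on hydrogen) in a conductor-like polarizable continuum model of acetonitrile. Next come the terms that the bare electronic energy leaves out. Zero-point energy is the vibrational energy that a molecule keeps even in its lowest vibrational state. With this term, the step has a barrier of 26.7 kcal/mol in electronic energy with zero-point energy above the separated molecules at ωB97M-V/def2-TZVP//B3LYP-D3(BJ)/ma-def2-SVP (with p functions on hydrogen) in a conductor-like polarizable continuum model of acetonitrile. The next kind of energy gives a barrier of 27.3 kcal/mol in enthalpy above the separated molecules at ωB97M-V/def2-TZVP//B3LYP-D3(BJ)/ma-def2-SVP (with p functions on hydrogen) in a conductor-like polarizable continuum model of acetonitrile. The step then shows a barrier of 36.4 kcal/mol in free energy (harmonic, 1 atm) above the separated molecules at ωB97M-V/def2-TZVP//B3LYP-D3(BJ)/ma-def2-SVP (with p functions on hydrogen) in a conductor-like polarizable continuum model of acetonitrile. The treatment of the low modes is a further choice. Under that treatment the same saddle point has a barrier of 37.9 kcal/mol in free energy (low modes after Grimme, 1 atm) above the separated molecules at ωB97M-V/def2-TZVP//B3LYP-D3(BJ)/ma-def2-SVP (with p functions on hydrogen) in a conductor-like polarizable continuum model of acetonitrile. The standard state is another choice, and it applies to both treatments. One of them now gives a barrier of 34.5 kcal/mol in free energy (harmonic, 1 M) above the separated molecules at ωB97M-V/def2-TZVP//B3LYP-D3(BJ)/ma-def2-SVP (with p functions on hydrogen) in a conductor-like polarizable continuum model of acetonitrile. The other gives a barrier of 36.0 kcal/mol in free energy (low modes after Grimme, 1 M) above the separated molecules at ωB97M-V/def2-TZVP//B3LYP-D3(BJ)/ma-def2-SVP (with p functions on hydrogen) in a conductor-like polarizable continuum model of acetonitrile. Up to here every count has started from the separated molecules. The two partners also form a complex, and that complex is a second starting point. From it, the step has a barrier of 31.1 kcal/mol in electronic energy above the complex of the two partners at ωB97M-V/def2-TZVP//B3LYP-D3(BJ)/ma-def2-SVP (with p functions on hydrogen) in a conductor-like polarizable continuum model of acetonitrile. The same saddle point also shows a barrier of 29.6 kcal/mol in free energy (low modes after Grimme, 1 atm) above the complex of the two partners at ωB97M-V/def2-TZVP//B3LYP-D3(BJ)/ma-def2-SVP (with p functions on hydrogen) in a conductor-like polarizable continuum model of acetonitrile. How far apart do the two starting points lie? Counted from the complex of the two partners the barrier in electronic energy at B3LYP-D3(BJ)/ma-def2-SVP (with p functions on hydrogen) in a conductor-like polarizable continuum model of acetonitrile is 4.7 kcal/mol higher than counted from the separated molecules. Keep basis-set superposition in mind: with a double-zeta basis, partners that sit close use each other's basis functions, so the complex and the saddle point both come out a few kcal/mol too low relative to the separated molecules. Where does the step lead? The step has a 3.9 kcal/mol reaction energy in electronic energy between the minima at the two ends of the path at B3LYP-D3(BJ)/ma-def2-SVP (with p functions on hydrogen) in a conductor-like polarizable continuum model of acetonitrile. The path shows a 5.5 kcal/mol reaction energy in electronic energy between the minima at the two ends of the path at ωB97M-V/def2-TZVP//B3LYP-D3(BJ)/ma-def2-SVP (with p functions on hydrogen) in a conductor-like polarizable continuum model of acetonitrile.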